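Bonds to account for, read off `C[Si](C)(C)O[C:2]1=[C:5](C#N)[C@@H:7]2O[C@H:1]1[CH:6]=[CH:9]2>>C[Si](C)(C)O[c:2]1[c:5](C#N)[cH:7]o[cH:1]1.[CH:9]#[CH:6]`: C7-C9 and C1-C6 break, and no pair of atoms that was apart in the reactant ends up bonded.

As drawn, from left to right, this step is a retro-Diels-Alder loss of an alkyne from a 7-oxanorbornadiene to a furan.

Reactant first. It's a bicycle: a six-membered carbon ring spanned by one oxygen bridge. C1 and C7 are the bridgeheads, each bonded to the bridging oxygen and carrying one hydrogen; both are drawn as stereocentres. Two links of two carbons run between them. One is C2 and C5, double-bonded to each other: C2 sits on C1 and carries the trimethylsilyloxy group, while C5 sits on C7 and carries the cyano group. The other link is C6 and C9, also double-bonded to each other, each with one hydrogen, C6 on C1 and C9 on C7.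

Product side: two molecules. One is acetylene, built from C6 and C9 with their hydrogens, and C6-C9 is a triple bond there. The other is the furan, a five-membered ring of one oxygen and four carbons, with its two substituents on neighbouring carbons. In a Kekulé drawing of it, C7-C5 rises to a double bond, C2-C1 rises to a double bond, and C5-C2 drops to a single bond. C1 and C7 are no longer stereocentres.

A reaction energy is the difference between the separate, relaxed molecules of the two sides; the geometries come from B3LYP-D3(BJ)/def2-SVP and stay the same at both levels; all energies are electronic energies in the gas phase.

From B3LYP/def2-SVP to B3LYP-D3(BJ)/def2-SVP this step's reaction energy goes from 18.7 kcal/mol to 24.2 kcal/mol: a shift of +5.5 kcal/mol.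

Within the class, over 242 counted steps, the shift has its median at +7.0 kcal/mol; +5.5 kcal/mol to +10.2 kcal/mol holds eight of ten; this step is among those counted and lies at the lower end of that span.

As to a further step of the class, the estimate of the reaction energy at B3LYP-D3(BJ)/def2-SVP is the value at B3LYP/def2-SVP plus 7.0 kcal/mol; the margin is 3.2 kcal/mol (how far the span above reaches from its median); it is the shift's spread that the margin measures: how near either level comes to the true value is another matter.

On this step: 18.7 kcal/mol plus 7.0 kcal/mol gives 25.7 kcal/mol; the value computed at B3LYP-D3(BJ)/def2-SVP is 24.2 kcal/mol, 1.5 kcal/mol away, inside the margin.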